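`[CH3:7][OH:5].FC(F)(F)[C:6](c1ccccc1Cl)=[O:1]`

What does the group on the carbonyl carbon of a trifluoromethyl ketone do to the barrier of its reaction with methanol, comparing 2-chlorophenyl with 1,3-dioxolan-2-yl?

Both ketones carry a trifluoromethyl group on the carbonyl carbon C6: `O=C(c1ccccc1Cl)C(F)(F)F` has a 2-chlorophenyl group as its second substituent there, and `O=C(C1OCCO1)C(F)(F)F` has a 1,3-dioxolan-2-yl group. The partner in both cases is methanol, `CO`. The labelled reaction of the 2-chlorophenyl member is `[CH3:7][OH:5].FC(F)(F)[C:6](c1ccccc1Cl)=[O:1]>>[CH2:7]=[O:5].FC(F)(F)[C@H:6](c1ccccc1Cl)[OH:1]`, and the other member is drawn alike. H7 moves from C7 to C6, and H5 moves from O5 to O1. H7-C7 and O5-H5 break, while H7-C6 and H5-O1 form. C6-O1 drops to a single bond, and C7-O5 rises to a double bond. The change sits on C6 itself, an atom that gains a bond.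

The forecaster reasoned that the 1,3-dioxolan-2-yl group could not conjugate with the carbonyl. The forecaster expected its two ring oxygens to pull electrons from C6 through the single bond. The forecaster expected the 2-chlorophenyl ring to conjugate with the carbonyl and stabilise the ketone, and it reasoned that part of this stabilisation would be lost at a tetrahedral C6. The forecaster judged the pull of the ring on C6 to be weaker than that of the two oxygens. The forecaster concluded that the 1,3-dioxolan-2-yl member would have the lower barrier.

Unless something else is named, an energy here is an electronic energy at ωB97M-V/def2-TZVP on geometries from B3LYP-D3(BJ)/def2-SVP in the gas phase, and a barrier is counted from the separated molecules. On the ordering of the two members, the blind forecast that the 1,3-dioxolan-2-yl member would have the lower barrier holds: the barrier in electronic energy above the separated molecules at ωB97M-V/def2-TZVP//B3LYP-D3(BJ)/def2-SVP in the gas phase for the 2-chlorophenyl member, 25.9 kcal/mol, is higher than that for the 1,3-dioxolan-2-yl member, 23.6 kcal/mol. The blind forecast of 3.0 kcal/mol for the gap by which the 1,3-dioxolan-2-yl member would lie below the other, both barriers taken in electronic energy above the separated molecules at ωB97M-V/def2-TZVP//B3LYP-D3(BJ)/def2-SVP in the gas phase, came out 0.7 kcal/mol too large, which counts as a hit. Between the two members, the barrier in electronic energy above the separated molecules at ωB97M-V/def2-TZVP//B3LYP-D3(BJ)/def2-SVP in the gas phase of the 2-chlorophenyl member lies 2.3 kcal/mol above that of the 1,3-dioxolan-2-yl member.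

The bond orders are of Wiberg's kind, in the IAO basis, at B3LYP-D3(BJ)/def2-SVP. The bond to ask about next is H7-C6, at the changed atom, along with H7-C7, the bond that H7 leaves. H7-C7 and H7-C6 are about equally far along at the transition state of the 2-chlorophenyl member, and at the transition state of the 1,3-dioxolan-2-yl member, H7-C7 and H7-C6 are about equally far along. For the two bonds around H5, at the transition state of the 2-chlorophenyl member, H5-O1 and O5-H5 are about equally far along, and at the transition state of the 1,3-dioxolan-2-yl member, H5-O1 and O5-H5 are about equally far along. The transition state is central in both members. Set side by side, the two members are about the same in the mean share of their change in bond order that the four forming and breaking bonds have made, the share of its change in bond order that H7-C6 has made, the share of its change in bond order that H5-O1 has made, the share of its change in bond order that H7-C7 has made, the share of its change in bond order that O5-H5 has made and the synchronicity, all at the transition state.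

The step ends in `C=O` and an alcohol, `O[C@@H](c1ccccc1Cl)C(F)(F)F` for the 2-chlorophenyl member and `O[C@@H](C1OCCO1)C(F)(F)F` for the 1,3-dioxolan-2-yl member. For this end of the path, the reaction energy in electronic energy between the separate, relaxed molecules of the two sides at ωB97M-V/def2-TZVP//B3LYP-D3(BJ)/def2-SVP in the gas phase for the 1,3-dioxolan-2-yl member, -6.5 kcal/mol, is lower than that for the 2-chlorophenyl member, -3.9 kcal/mol. Finally, the barrier in electronic energy above the separated molecules at B3LYP-D3(BJ)/def2-SVP in the gas phase for the 2-chlorophenyl member, 16.4 kcal/mol, is higher than that for the 1,3-dioxolan-2-yl member, 13.8 kcal/mol.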